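`Clc1ccc([C:5]#[N+:7][S-:8])cc1.CO[C:4]#[CH:9]>>CO[c:4]1[s:8][n:7][c:5](-c2ccc(Cl)cc2)[cH:9]1`

`Clc1ccc([C:5]#[N+:7][S-:8])cc1.CC[C:4]#[CH:9]>>CC[c:4]1[s:8][n:7][c:5](-c2ccc(Cl)cc2)[cH:9]1`

The two reactions shown share their class: either one, taken from left to right as drawn, is a 1,3-dipolar cycloaddition of a nitrile sulfide to an alkyne.

Both reactions start from one and the same nitrile sulfide: a chlorophenyl ring bears C5, and the chain runs from C5 through N7 to S8, with a positive formal charge on N7 and a negative one on S8. Its partner on the left-hand side of the methoxy member and of the ethyl member is a terminal alkyne, with C9 carrying hydrogen and C4 carrying the group that varies. The right-hand side of each reaction is one molecule, built on a five-membered ring that holds sulfur and nitrogen as neighbours. Two bonds are new on that side in both members: C5-C9 and S8-C4 form, and these close the ring. No bond is gone as drawn. C5-N7 and C9-C4, each a triple bond on the left-hand side, stand on the right-hand side as ring bonds. The one change from member to member is the group on C4: a methoxy group, attached through its oxygen, in the methoxy member, and an ethyl group, attached through its methylene carbon, in the ethyl member. On both sides of each reaction that group sits directly on C4, an atom whose bonds change; on the right-hand side C4 is the ring carbon bonded to S8.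

Right-hand side less left-hand side, taken between the separate, relaxed molecules of the two sides: that is either member's reaction energy; structures are not part of the comparison: reactants and products are those of B3LYP-D3(BJ)/def2-SVP, and so are the harmonic frequencies; a difference of 1.0 kcal/mol or less is too close to call; above that, the lower reaction energy is the more negative or less positive one; only the kind of energy changes; level and medium stay B3LYP-D3(BJ)/def2-SVP and the gas phase; in the free energies the temperature is 298.15 K and each molecule is an ideal gas at 1 atm; where two molecules become one, the free motion of two is traded for vibration in one, and the entropy so lost puts the reaction energy in free energy above the electronic one.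

In electronic energy the methoxy member shows a reaction energy of -87.2 kcal/mol, the ethyl member one of -80.6 kcal/mol: the methoxy member is lower in reaction energy by 6.6 kcal/mol.

In free energy, -69.7 kcal/mol is computed as the reaction energy of the methoxy member, -64.2 kcal/mol as that of the ethyl member: a difference of 5.5 kcal/mol, and the methoxy member lies lower.

The difference, the ethyl member's reaction energy less the methoxy member's, is itself a reaction energy: that of a formal exchange, the ethyl member's reaction run forwards and the methoxy member's run backwards.

The step from electronic energy to free energy changes the reaction energy of the methoxy member by +17.5 kcal/mol and that of the ethyl member by +16.4 kcal/mol; the difference reads +6.6 kcal/mol in electronic energy and +5.5 kcal/mol in free energy and so changes by 1.1 kcal/mol.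

In this class, where 363 pairs of 281 reactions are counted, a pair's difference changes by a median of 0.3 kcal/mol, against 16.9 kcal/mol for a reaction energy alone, both as sizes; in eight pairs out of ten the change is 0.8 kcal/mol or less; a lower member is named in electronic energy in 186 pairs; in free energy that member stays lower in 170, gives way in none, and the call is too close in 16; this pair was itself counted.

For one more pair from the class, take the difference as it stands in electronic energy and use that value in free energy: eight pairs out of ten stay within 0.8 kcal/mol; the lower member stays the lower in 170 of 186 pairs that can be ranked; one reaction energy alone shifts by 16.9 kcal/mol in the median, at least double the 0.3 kcal/mol of a difference; what is measured is the change of the kind of energy, not the error of the harmonic treatment.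

The rule, applied to this pair, misses by 1.1 kcal/mol, outside the 0.8 kcal/mol allowed; and the methoxy member keeps the lower reaction energy from electronic energy to free energy.

How often such an estimate holds was counted on some computed cases of the class; for further cases it may hold less often.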